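`O=[C:9]1[C:11](O)(O)[C@H:1]1O>>O=[CH:9][C:1](O)=[C:11](O)O` is the first reaction, and `C[C:2](=[CH:6]/N)/[C:7](O)=[CH:5]\C>>C[C:2]1=[C:7](O)[CH:5](C)[CH:6]1N` is the second reaction. Do the opening of a three-membered ring ketone with a shift of hydrogen and the closing of an open diene to a four-membered ring have barriers that lie close to each other, in electronic energy and in free energy alike?

The reactant of the first reaction, `O=[C:9]1[C:11](O)(O)[C@H:1]1O`, is a ring of three carbon atoms. C9 is a ketone carbon, with a doubly bonded oxygen on it. C11 carries two hydroxyl groups. C1 carries one hydroxyl group and the hydrogen H1; with four different substituents it is the one stereocentre of the molecule. Every atom of the ring is bonded to the other two, and seven atoms other than hydrogen make up the whole. The drawing has four bonds to hydrogen: three from the hydroxyl oxygens and C1-H1.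

Four bonds change on the way to `O=[CH:9][C:1](O)=[C:11](O)O`. C1-H1 breaks and C9-H1 forms, which carries H1 from the ring carbon C1 over to the ketone carbon C9. C11-C9 breaks, and with this ring bond gone the ring is open. C11-C1 rises to a double bond. The single bond between C1 and C9 stays in place, and the three carbons now stand in an open chain with C1 in the middle. At one end of that chain C9 bears the oxygen and the former H1, an aldehyde group. At the other end C11 keeps its two hydroxyl groups and is doubly bonded to C1, which keeps its one hydroxyl group. What the product has and the reactant lacks is an aldehyde group and a carbon-carbon double bond with three hydroxyl groups on it; the ketone group, the ring and the stereocentre are gone. Two bonds break, one forms, and the count of bonds to hydrogen stands at four on both sides, with H1 on a new carbon.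

The reactant of the second reaction, `C[C:2](=[CH:6]/N)/[C:7](O)=[CH:5]\C`, has no ring at all. Its backbone is a chain of four carbons in the sequence C6, C2, C7, C5, and it is a diene: C2-C6 and C7-C5 are the double bonds, and C7-C2 is the single bond that joins them. C6 bears an amino group and one hydrogen, C2 a methyl group, C7 a hydroxyl group, and C5 a methyl group and one hydrogen. Eight atoms other than hydrogen make up this molecule. Its bonds to hydrogen number eleven: six in the two methyl groups, two in the amino group, one in the hydroxyl group, and one each on C5 and C6.

In `C[C:2]1=[C:7](O)[CH:5](C)[CH:6]1N` four bonds have changed. C6-C5 forms between the two ends of the chain, and this new bond closes a ring of four carbon atoms. C7-C5 drops to a single bond. C2-C6 drops to a single bond. C7-C2 rises to a double bond, and it now lies inside the ring, with the methyl group on C2 and the hydroxyl group on C7. The amino group stays on C6 and the other methyl group on C5, and these two ring carbons each have four different substituents, with no stereo mark in the drawing. One bond forms and none breaks, and every hydrogen stays on its atom.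

Side by side, the two drawings run in opposite directions. The first reaction takes away a ring and adds a carbon-carbon double bond; the second reaction adds a ring and takes away a carbon-carbon double bond. A ring of three carbons opens in the one, and a ring of four carbons closes in the other. The first reaction has oxygen as its sole atom besides carbon and hydrogen and carries no methyl group; the second reaction has oxygen and nitrogen and two methyl groups. In each reaction every atom of the reactant is found again in the product, which is an isomer of it. Hydrogen draws one line between the two: in the first reaction a hydrogen is among the atoms whose bonds form or break, in the second reaction none is; both start from one molecule and end as one; the two are paired because their electronic barriers lie within 5.0 kcal/mol, their heavy atoms within three, they share no molecule and are not of one class. The drawn groups also share a feature: a hydroxyl group stands on a carbon of a carbon-carbon double bond in the product of the first reaction and in the reactant and the product of the second reaction.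

All barriers here stand at ωB97M-V/def2-TZVP on geometries from B3LYP-D3(BJ)/def2-SVP in the gas phase; each barrier is counted from the minimum at the reactant end of the path. Zero-point and thermal terms come from a frequency calculation at B3LYP-D3(BJ)/def2-SVP, at 298.15 K. For the first reaction, in kcal/mol: 52.3 in electronic energy, 49.8 with zero-point energy, 49.4 as an enthalpy, 50.2 as a free energy (harmonic, 1 atm), 50.2 as a free energy (low modes after Grimme, 1 M). The barrier of the second reaction, kind by kind, in kcal/mol: 52.1 (electronic energy), 50.8 (with zero-point energy), 50.4 (enthalpy), 51.2 (free energy, harmonic, 1 atm), 51.1 (free energy, low modes after Grimme, 1 M). Moving the standard state from 1 atm to 1 M leaves both free-energy barriers as they are: in each reaction one species goes in and one saddle point comes out. Apart from the standard state, the last step moves the first reaction's barrier by 0.0 and the second's by -0.1 kcal/mol: the low modes' treatment after Grimme.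

In electronic energy and in free energy (low modes after Grimme, 1 M) alike the two barriers lie within 1.0 kcal/mol of each other. Zero-point energy changes the first reaction's barrier less the second's by -1.2, the step to enthalpy by 0.0, the step to free energy by 0.0 and the last step by +0.1 kcal/mol: -1.1 kcal/mol in all, from +0.2 kcal/mol in electronic energy to -0.9 kcal/mol in free energy (low modes after Grimme, 1 M); a plus raises the first reaction's barrier against the second's. Of the four steps zero-point energy moves the gap most; that step leads in 74 of every 100 pairs of this kind (a hydrogen at the changing bonds in one reaction alone; both from one molecule to one) drawn as this one is, computed alike, in which one step leads at all. Zero-point energy shifts the first reaction's barrier by -2.5 and the second reaction's by -1.3 kcal/mol; 1.2 kcal/mol lies between the two steps, and the lower one is the first reaction's.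

The bond C1-H1 sits on the ring carbon of the reactant that bears one hydroxyl group, between the ketone carbon C9 and the carbon C11 with its two hydroxyl groups. Above 2,500 cm-1 the first reaction has four modes in the reactant and three at the saddle point, the second eleven and eleven; in both the first count equals the number of bonds to hydrogen atoms; the first reaction has one such mode fewer at its saddle point and one bond to hydrogen that breaks, C1-H1; the second reaction has none fewer and none that breaks. Counting the bonds to hydrogen apart from everything else in the two molecules, of the two zero-point steps the modes above 2,500 cm-1 give -4.5 in the first reaction and -0.8 kcal/mol in the second, 3.7 kcal/mol apart, the lower in the first reaction; all other modes together give +2.0 in the first and -0.5 kcal/mol in the second. For the ring opening and the ring closure drawn above, as in 79 of 100 pairs of this kind, the reaction with a hydrogen among the atoms whose bonds form or break has the lower zero-point step; this share is counted over all pairs of the kind, and asks only which zero-point step is the lower. The modes above 2,500 cm-1 are the stretches of the bonds to hydrogen; in the first reaction the hydrogen whose bond breaks has no such stretch at the saddle point, and that stretch's zero-point energy comes off the barrier; all other modes together take back 2.5 kcal/mol of the 3.7 kcal/mol that the modes above 2,500 cm-1 put between the two zero-point steps.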